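`CC(C)(C)O/[C:4]([CH:11]=[CH2:5])=[CH:6]/[CH:9]=[CH:10]\[CH3:8]>>CC(C)(C)O[C:4](=[CH:11]/[CH3:5])/[CH:6]=[CH:9]\[CH:10]=[CH2:8]`

`Fc1cc(F)cc(/[C:4]([CH:11]=[CH2:5])=[CH:6]/[CH:9]=[CH:10]\[CH3:8])c1>>Fc1cc(F)cc([C:4](=[CH:11]/[CH3:5])/[CH:6]=[CH:9]\[CH:10]=[CH2:8])c1`

Read from left to right, both reactions drawn here are of one class: each is a [1,7]-sigmatropic hydrogen shift.

The single change between the two structures is the group on C4: the tert-butoxy member carries a tert-butoxy group there, bound through its oxygen, and the 3,5-difluorophenyl member carries a 3,5-difluorophenyl group, bound through a ring carbon. Everything else in the two molecules is the same. Each is an open chain of seven carbons, running C5, C11, C4, C6, C9, C10, C8, with three double bonds: C11-C5, C6-C4 and C10-C9. C5 is a methylene end, and C8 is a methyl end that bears H8.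

In both reactions H8 moves from C8 to C5: H8-C5 forms and H8-C8 breaks. In the same step the double bonds shift along the chain. C11-C5, C6-C4 and C10-C9 each drop to a single bond, while C4-C11, C9-C6 and C8-C10 each rise to a double bond.

C4 makes or breaks no bond to H8. C11 stands between C4 and C5, the carbon that takes up H8, and C6, C9 and C10 stand between C4 and C8, the carbon that gives H8 up.

Each product is again an open chain with three double bonds, now with a methylene end at C8 and a methyl end at C5, and the group is still on C4.

Each structure is optimised at B3LYP-D3(BJ)/def2-SVP, and the harmonic frequencies are computed on it at the same level; the numbers compared are barriers at B3LYP-D3(BJ)/def2-SVP in the gas phase; which barrier is the lower is said only for gaps over 1.0 kcal/mol; a barrier means, for both members, the height above the reactant at its lowest located minimum; a free energy here means 298.15 K and an ideal gas at 1 atm for every molecule.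

In electronic energy one finds a barrier of 22.9 kcal/mol for the tert-butoxy member and of 21.7 kcal/mol for the 3,5-difluorophenyl member, a gap of 1.2 kcal/mol with the 3,5-difluorophenyl member as the lower.

The tert-butoxy member comes to a barrier of 22.2 kcal/mol in free energy, the 3,5-difluorophenyl member to one of 21.2 kcal/mol, a gap of 1.0 kcal/mol: too close to call.

From electronic energy to free energy the tert-butoxy member's barrier moves by -0.7 kcal/mol and the 3,5-difluorophenyl member's by -0.5 kcal/mol; the 3,5-difluorophenyl member's barrier less the tert-butoxy member's makes a gap of -1.2 kcal/mol before the change and of -1.0 kcal/mol after, a move of 0.2 kcal/mol.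

Over 164 counted pairs, made of 66 reactions of this class, 0.7 kcal/mol is the median size of a barrier's move and 0.3 kcal/mol that of a gap's; eight of ten gaps move by 0.7 kcal/mol or less; of the 102 pairs whose gap is called in electronic energy, the order is kept in free energy by 79, turned round by none and too close to call for 23; the count holds this pair too.

As for a further pair of this class, the gap in electronic energy stands for the gap in free energy, give or take 0.7 kcal/mol in eight cases of ten; the barriers themselves move at least twice as far: 0.7 kcal/mol in the median against 0.3 kcal/mol; these numbers leave aside how near the harmonic treatment comes to the truth.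

Here the gap moves by 0.2 kcal/mol and so lies within the 0.7 kcal/mol that eight of ten keep; and the order that is called in electronic energy cannot be called in free energy.

How often such an estimate holds was counted on some computed cases of the class; for further cases it may hold less often.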